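In `Fc1ccc([C:7]2=[CH:6][CH2:3]O[CH2:4]2)cc1>>Fc1ccc(-[c:7]2[cH:6][cH:3]o[cH:4]2)cc1.[H][H]`, the bond to be made is H3-H4, and the bonds to be broken are H3-C3 and C4-H4. The step drawn here, read from left to right, is a loss of dihydrogen from a five-membered ring (a 1,4-elimination across the ring). The reactant is a dihydrofuran: a five-membered ring of four carbons and one oxygen, carrying a para-fluorophenyl group. Going round the ring from the oxygen, the atoms are C4, C7, C6 and C3, and C3 is bonded back to the oxygen. C4 and C3 are methylene carbons, each bonded directly to the ring oxygen and each bearing two hydrogens: H4 and a second hydrogen on C4, H3 and a second hydrogen on C3. The two hydrogens that leave therefore stand on different carbons, one on each side of the oxygen, and H3 and H4 share no bond in the reactant. The one double bond of the ring as drawn is C6-C7. C6 bears one hydrogen. C7 bears no hydrogen and carries the fluorophenyl group through a single bond, with the fluorine para to that bond. No bond of the fluorophenyl ring changes in the drawn reaction, and the ring oxygen keeps both of its bonds to carbon. C3-C6 rises to a double bond and C7-C4 rises to a double bond, while C6-C7 drops to a single bond. The products are dihydrogen, `[H][H]`, and the furan `Fc1ccc(-[c:7]2[cH:6][cH:3]o[cH:4]2)cc1`, whose C4 and C3 now bear one hydrogen each. The geometries come from B3LYP-D3(BJ)/def2-SVP; the barriers, electronic energies in the gas phase, count from the reactant at its lowest located minimum. 52.6 kcal/mol at B3LYP/def2-SVP, 51.5 kcal/mol at B3LYP-D3(BJ)/def2-SVP: this step's barrier moves by -1.1 kcal/mol between the two. Of its class 149 steps are computed alike: for them that move has a median of -1.5 kcal/mol, and eight of ten lie between -2.1 kcal/mol and -0.9 kcal/mol: this step lies inside that span. For a next step of this class computed alike: add the class's median to the barrier at B3LYP/def2-SVP and allow for 0.6 kcal/mol: so near the sum came to the barrier at B3LYP-D3(BJ)/def2-SVP in eight of ten or more of these steps. This step's own sum, 51.1 kcal/mol, misses its barrier at B3LYP-D3(BJ)/def2-SVP by 0.4 kcal/mol: within the allowance.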